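Which bonds have to be made and broken in `CC(=O)N(C)[CH2:5][CH2:4][N+:9](C)(C)[O-:2]>>CC(=O)N(C)[CH:5]=[CH2:4].C[N:9](C)[OH:2]`? One bond forms, H5-O2, and two bonds break, H5-C5 and C4-N9. On top of that, C5-C4 rises to a double bond.

Now look at the left side. What do you see there? You see a single molecule, `CC(=O)N(C)[CH2:5][CH2:4][N+:9](C)(C)[O-:2]`, an amine oxide: N9 carries two methyl groups, the oxygen O2 and the carbon C4, and the drawing gives N9 a formal plus charge and O2 a formal minus charge. Follow the chain away from N9. C4 is a methylene carbon joined to C5, and C5 is a second methylene carbon joined to an amide nitrogen. That nitrogen carries a methyl group and an acetyl group, and these groups bear no labels.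

Where does the hydrogen come from? H5 is one of the two hydrogens on C5, and it ends up on O2. The nitrogen-oxygen bond stays intact, so the oxygen that takes up the hydrogen is the same oxygen that sat on the nitrogen from the start.

What leaves the molecule? When C4-N9 breaks, N9 departs with its two methyl groups and its oxygen, and with the former H5 on O2 that fragment is `CN(C)O`, a hydroxylamine with no formal charges. What stays behind? C4 and C5, joined by the double bond, remain attached to the amide nitrogen through C5, and that gives `[CH2:4]=[CH:5]N(C)C(C)=O`, with a methylene end at C4 and one hydrogen left on C5. So one molecule goes in and two come out, and the formal charges of the left side are gone on the right.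

How high is the pass between the two sides?

No structure was relaxed in a solvent: each number there rests on single points at the gas-phase geometries and is set against the gas phase; energies are electronic, at B3LYP-D3(BJ)/def2-SVP, the barrier counted from the minimum at the reactant end of the path; 0.5 kcal/mol or less counts as about the same. For this step the calculation gives a barrier of 22.0 kcal/mol in the gas phase. In the conductor-like model acetonitrile raises the barrier by 3.9 kcal/mol and toluene raises it by 2.1 kcal/mol. In SMD acetonitrile raises the barrier by 3.1 kcal/mol and toluene raises it by 1.0 kcal/mol. Between the conductor-like model and SMD the barrier differs most for toluene: by 1.1 kcal/mol, SMD's being the lower. By charge is meant the IAO charge. The named atoms, as drawn, are the migrating hydrogen H5, the oxygen O2, the nitrogen N9 and the two carbons C4 and C5, and at them H5-O2 forms, H5-C5 and C4-N9 break, and C5-C4 rises to a double bond. The named atoms bear 0.16 e less charge, whatever its sign, at the transition state than at the reactant end of the path. Take 100 steps computed alike whose named atoms bear over 0.10 e less charge, signs aside, at the transition state: acetonitrile in the conductor-like model lowers the barrier in 31 of them, leaves it about the same in 36 and raises it in 33; this step is among the 33 with the higher barrier; in SMD acetonitrile raises this step's barrier.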